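Which bonds change in the reaction `[CH2:3]=[N+:6]=[N-:8].CN(C)[CH:2]=[CH2:9]>>CN(C)[C@H:2]1[CH2:3][N:6]=[N:8][CH2:9]1`, and how high is the barrier of this step? C2 carries the dimethylamino group through its nitrogen and also bears one hydrogen; its double-bond partner C9 is a methylene end. The alkene therefore has one substituted carbon and one unsubstituted carbon. In the other reactant, the methylene carbon C3 is double-bonded to N6, and N6 is double-bonded to the terminal nitrogen N8. N6 bears the formal positive charge and N8 the formal negative charge, and C3 has no substituent beyond its two hydrogens. The chain C3, N6, N8 thus offers two ends, C3 and N8, and the alkene offers two ends, C2 and C9. The drawn product tells which end meets which. C3 is joined to C2, the carbon with the amino group, and N8 is joined to C9. Two bonds form, C3-C2 and N8-C9, and they tie the three-atom chain to the two-carbon unit. The product is a five-membered ring, running C2, C3, N6, N8, C9 and back to C2. C3-N6 drops to a single bond, and C2-C9 drops to a single bond. N6-N8 is drawn as a double bond on both sides of the arrow, and both nitrogens are neutral in the product. The dimethylamino group stays on C2, now a ring carbon with the methylene groups C3 and C9 as its neighbours, and each ring nitrogen is bonded to one of these methylene groups. At the saddle point the reacting atoms form a ring of five atoms.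

No structure was relaxed in a solvent: each number there rests on single points at the gas-phase geometries and is set against the gas phase; energies are electronic, at B3LYP-D3(BJ)/def2-SVP, the barrier counted from the complex of the two partners; 0.5 kcal/mol or less counts as about the same. The calculation gives this step a barrier of 23.2 kcal/mol in the gas phase. For acetonitrile, the conductor-like model raises the barrier by 0.1 kcal/mol; SMD lowers it by 0.3 kcal/mol: both count as about the same as in the gas phase. For toluene, the conductor-like model raises the barrier by 0.1 kcal/mol; SMD lowers it by 0.2 kcal/mol: both count as about the same as in the gas phase. In the conductor-like model the barrier comes out about the same in acetonitrile and in toluene: 0.0 kcal/mol apart. The charges are IAO charges. The labelled atoms are C2 and C9 of the alkene unit and C3, N6 and N8 of the other reactant: at them C3-C2 and N8-C9 form, C3-N6 and C2-C9 drop to a single bond, and N6-N8 is drawn double on both sides. The labelled atoms bear 0.33 e less charge, whatever its sign, at the transition state than at the reactant end of the path. Take 100 steps computed alike whose labelled atoms bear over 0.10 e less charge, signs aside, at the transition state: acetonitrile in the conductor-like model lowers the barrier in 31 of them, leaves it about the same in 36 and raises it in 33; this step is among the 36 with about the same barrier; in SMD acetonitrile leaves this step's barrier about the same.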